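`N#C[C:6]1(C#N)[CH2:4][N:7]1c1ccc(C(=O)C(F)(F)F)cc1>>N#C[C-:6](C#N)[N+:7](c1ccc(C(=O)C(F)(F)F)cc1)=[CH2:4]`

`N#C[C:6]1(C#N)[CH2:4][N:7]1c1ccc(-c2ccccn2)cc1>>N#C[C-:6](C#N)[N+:7](c1ccc(-c2ccccn2)cc1)=[CH2:4]`

As drawn, from left to right, either reaction is a ring opening of an aziridine to an azomethine ylide.

What stays the same in the trifluoroacetyl member and the 2-pyridyl member is the reacting core. Each starting molecule is an aziridine, a three-membered ring of C6, C4 and N7. C6 carries two cyano groups, C4 is a methylene carbon with two hydrogens, and N7 carries a benzene ring. In both reactions the C6-C4 bond breaks, and no bond is drawn as forming. The N7-C4 bond rises to a double bond. C6 stays attached to N7 through a single bond, and the three-membered ring is open on the product side. Each product is an azomethine ylide, an open chain of C4, N7 and C6, in which N7 bears a formal positive charge and C6 a formal negative charge, with both cyano groups still on C6. The one group that is changed stands on the benzene ring, on the carbon opposite the one bonded to N7. In the trifluoroacetyl member that group is a carbonyl carbon bearing a trifluoromethyl group; in the 2-pyridyl member it is a pyridine ring, joined through the carbon next to its ring nitrogen. This group stands on neither a reacting atom nor a neighbour of one: the benzene ring lies between it and N7. It is drawn alike on both sides of each reaction.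

Two barriers that lie 1.0 kcal/mol or less apart count as too close to call; no structure is optimised anew for either level: the geometries are those of B3LYP-D3(BJ)/def2-SVP; a barrier means, for both members, the height above the reactant at its lowest located minimum; all barriers here are electronic energies in the gas phase. At B3LYP-D3(BJ)/def2-SVP, the trifluoroacetyl member has a barrier of 25.1 kcal/mol and the 2-pyridyl member one of 24.1 kcal/mol, a gap of 1.0 kcal/mol: too close to call. The trifluoroacetyl member comes to a barrier of 33.5 kcal/mol at ωB97M-V/def2-TZVP, the 2-pyridyl member to one of 32.3 kcal/mol: the 2-pyridyl member has the lower barrier, by 1.2 kcal/mol. From B3LYP-D3(BJ)/def2-SVP to ωB97M-V/def2-TZVP the trifluoroacetyl member's barrier moves by +8.4 kcal/mol and the 2-pyridyl member's by +8.2 kcal/mol; taken as the 2-pyridyl member's barrier less the trifluoroacetyl member's, the gap is -1.0 kcal/mol at B3LYP-D3(BJ)/def2-SVP and -1.2 kcal/mol at ωB97M-V/def2-TZVP, a move of 0.2 kcal/mol. Over 90 counted pairs, made of 50 reactions of this class, 8.2 kcal/mol is the median size of a barrier's move and 0.2 kcal/mol that of a gap's; eight of ten gaps move by 0.3 kcal/mol or less; the order that is called at B3LYP-D3(BJ)/def2-SVP, in 16 pairs, stands at ωB97M-V/def2-TZVP in 16, is turned round in none and is too close to call in none; this pair is among those counted. With a further pair of the class in view, the estimate of the gap at ωB97M-V/def2-TZVP is the gap at B3LYP-D3(BJ)/def2-SVP, to within 0.3 kcal/mol in eight cases of ten; a barrier by itself moves by 8.2 kcal/mol in the median, at least twice as far as a gap (0.2 kcal/mol); what is counted is what the change of level does to a pair's gap, not the error of either level. This pair's gap moves by 0.2 kcal/mol, within the allowance of 0.3 kcal/mol; the order of the two is too close to call at B3LYP-D3(BJ)/def2-SVP and called at ωB97M-V/def2-TZVP, with the 2-pyridyl member the lower.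

How often such an estimate holds was counted on some computed cases of the class; for further cases it may hold less often.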